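What sits at the reacting atoms? The reactant `COc1ccc([C:4](=[CH2:8])[CH2:6][Se@@:9](C)=[O:1])cc1` carries a para-methoxyphenyl ring on C4. C4 is an alkene carbon, joined by a double bond to the methylene end C8 and by a single bond to the methylene carbon C6. C6 is bound to Se9, and Se9 bears a methyl group and the oxygen O1, drawn with a double bond and with a stereocentre at selenium. Selenium has three neighbours here, and O1 has one.

What stands on the other side? The product `COc1ccc([C:4]([CH2:8][O:1][Se:9]C)=[CH2:6])cc1` is a selenenate ester. Its chain runs from the methylene carbon C8 through O1 to Se9, and C6 is now the methylene end of the alkene on C4. Selenium has two neighbours here, O1 and the methyl carbon, and the drawing shows no stereocentre.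

The step drawn here, read from left to right, is a [2,3]-sigmatropic rearrangement of an allylic sulfoxide or selenoxide (the Mislow-Evans type).

Which bonds differ between the two sides? C8-O1 is the new bond, and C6-Se9 is gone. C4-C6 rises to a double bond, while C8-C4 and Se9-O1 each drop to a single bond.

What shape do the reacting atoms take? At the transition state, C8, C4, C6, Se9 and O1 form a ring of five atoms.

A reaction energy is the difference between the reactant and the product, each at its lowest located minimum; both levels are run on one set of geometries, from B3LYP-D3(BJ)/def2-SVP; the comparison is of electronic energies in the gas phase.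

The reaction energy of this step is -18.4 kcal/mol at B3LYP-D3(BJ)/def2-SVP, -10.3 kcal/mol at B3LYP-D3(BJ)/def2-TZVP: a shift of +8.1 kcal/mol.

In this class, with 139 steps counted, the shift has a median of +11.6 kcal/mol, eight of ten from +6.5 kcal/mol to +13.0 kcal/mol; this step, one of those counted, lies inside that span.

For a further step in this class, the class's rule gives its reaction energy at B3LYP-D3(BJ)/def2-TZVP as the one at B3LYP-D3(BJ)/def2-SVP plus 11.6 kcal/mol, allowing 5.1 kcal/mol, that span's farthest reach from its median; such a margin covers the move from one level to the other and says nothing of the error left at the second.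

On this step: -18.4 kcal/mol plus 11.6 kcal/mol gives -6.8 kcal/mol, against -10.3 kcal/mol at B3LYP-D3(BJ)/def2-TZVP; 3.5 kcal/mol apart, inside the margin.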